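The bonds to be made and broken can be read from the drawing `[F:3][C:4][F:6].N#Cc1cccc([C:8]#[C:9]c2ccccc2)c1>>N#Cc1cccc([C:8]2=[C:9](c3ccccc3)[C@@:4]2([F:3])[F:6])c1`: C4-C8 and C4-C9 form, and no bond breaks. C8-C9 is a triple bond on the left of the arrow and a double bond on the right, so two of its three bonds remain. F3-C4 and C4-F6 are drawn as single bonds on both sides.

The left side holds two partners. One is difluorocarbene, a single carbon, C4, that carries the fluorine atoms F3 and F6 and has just these two bonds as drawn. The other is a diarylalkyne whose triple bond joins C8 and C9. C8 bears a phenyl ring with a cyano group meta to the alkyne, and C9 bears an unsubstituted phenyl ring, so the two ends of the triple bond carry different rings. Every species on the drawing is neutral, with no formal charge on any atom.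

Counting neighbours atom by atom gives the change. C4 has two neighbours on the left and four on the right: F3, F6, C8 and C9. C8 has two neighbours in the alkyne, its ring carbon and C9, and gains C4 as a third in the product. C9 does likewise, with the phenyl ring in place of the substituted one. Both new bonds start from C4 and end at the two atoms of one triple bond, so the step adds a single carbon across C8-C9.

C4, C8 and C9 are the members of the new ring. The product is a cyclopropene: a three-membered ring with a double bond in it, two fluorine atoms on its saturated carbon and an aryl group on each alkene carbon. The cyano group and both aryl rings carry no label, and no bond in them stands among the changes.

How high is the barrier on the way to this ring?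

Each number in a solvent rests on single points at the gas-phase geometries, in electronic energy at B3LYP-D3(BJ)/def2-SVP, and is set against the gas phase; the barrier is counted from the complex of the two partners; up to 0.5 kcal/mol counts as about the same.

The calculation gives this step a barrier of 5.6 kcal/mol in the gas phase.

The conductor-like model raises the barrier by 0.1 kcal/mol in acetonitrile and raises it by 0.1 kcal/mol in toluene: both count as about the same as in the gas phase.

SMD lowers the barrier by 0.3 kcal/mol in acetonitrile and lowers it by 0.5 kcal/mol in toluene: both count as about the same as in the gas phase.

Between the conductor-like model and SMD the barrier differs most for toluene: by 0.6 kcal/mol, SMD's being the lower.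

By charge is meant the IAO charge.

The labelled atoms are the carbene carbon C4 with its fluorine atoms F3 and F6 and the alkyne carbons C8 and C9, and at them C4-C8 and C4-C9 form and C8-C9 passes from triple to double as drawn.

At the transition state the labelled atoms bear about as much charge, signs aside, as at the reactant end of the path.

Of every 100 steps computed alike whose labelled atoms bear about as much charge, signs aside, at the transition state, acetonitrile in the conductor-like model lowers the barrier in 46, leaves it about the same in 36 and raises it in 18: this step is one of the 36 with about the same barrier; in SMD acetonitrile leaves this step's barrier about the same.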